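`COC(=O)[C:7]1=[CH:4][CH:9]=[CH:5][CH2:3][S:1]1>>COC(=O)[C:7](/[CH:4]=[CH:9]\[CH:5]=[CH2:3])=[S:1]`

`Fc1cccc([C:7]2=[CH:4][CH:9]=[CH:5][CH2:3][S:1]2)c1>>Fc1cccc([C:7](/[CH:4]=[CH:9]\[CH:5]=[CH2:3])=[S:1])c1`

As drawn, from left to right, either reaction is a six-electron ring opening of a 2H-thiopyran, in which the bond from sulfur to the saturated ring carbon breaks, to an open-chain thiocarbonyl compound with a cis middle double bond.

The single change between the two structures stands on C7: the methoxycarbonyl member carries a methoxycarbonyl group there, attached through its carbonyl carbon, and the 3-fluorophenyl member carries a 3-fluorophenyl group, attached through a ring carbon with the fluorine meta to it. Each reactant contains a six-membered ring of five carbons and one sulfur, with two double bonds separated by one single bond, and one saturated carbon. Going round the ring from sulfur, the atoms are S1, C3, C5, C9, C4 and C7; C3 is the methylene carbon, and C4-C7 and C5-C9 are the drawn double bonds. In both members S1-C3 breaks, and no bond forms between atoms that are unbonded in the reactant. S1-C7 rises to a double bond, C3-C5 rises to a double bond, and C4-C9 rises to a double bond. C4-C7 drops to a single bond, and C5-C9 drops to a single bond. C7 keeps its three neighbours, S1, C4 and the varied group; it is bonded to S1, an end of the breaking bond, so the group sits on the carbon next to that bond. Each product is an open chain with the varied group on the thiocarbonyl carbon C7, C4-C9 as the cis double bond, and C3 as the terminal methylene carbon of the C3-C5 double bond.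

Electronic energy and the gas phase hold for every barrier here; no lower barrier is named where the two lie within 1.0 kcal/mol; the geometries come from B3LYP-D3(BJ)/def2-SVP for both levels; either member's barrier starts from the reactant at its lowest located minimum. The methoxycarbonyl member's barrier stands at 34.7 kcal/mol and the 3-fluorophenyl member's at 33.1 kcal/mol at M06-2X/def2-TZVP, a gap of 1.6 kcal/mol with the 3-fluorophenyl member as the lower. At ωB97M-V/def2-TZVP the barrier is 35.8 kcal/mol for the methoxycarbonyl member and 33.8 kcal/mol for the 3-fluorophenyl member; the gap is 2.0 kcal/mol, and the lower barrier is the 3-fluorophenyl member's. From M06-2X/def2-TZVP to ωB97M-V/def2-TZVP the methoxycarbonyl member's barrier moves by +1.1 kcal/mol and the 3-fluorophenyl member's by +0.7 kcal/mol; with its sign, as the 3-fluorophenyl member's barrier less the methoxycarbonyl member's, the gap reads -1.6 kcal/mol and then -2.0 kcal/mol: a move of 0.4 kcal/mol. With 263 pairs of 242 reactions of this class counted, a single barrier moves by a median of 1.2 kcal/mol, the gap of a pair by a median of 0.2 kcal/mol, signs left aside; eight of ten gaps keep within 0.4 kcal/mol; of the 154 pairs whose gap is called at M06-2X/def2-TZVP, the order is kept at ωB97M-V/def2-TZVP by 148, turned round by none and too close to call for 6; this pair is among those counted. Where a further pair of the class comes in, take the gap at M06-2X/def2-TZVP as the estimate of the gap at ωB97M-V/def2-TZVP, usually to within 0.4 kcal/mol; against a gap's 0.2 kcal/mol, a barrier's own median move is 1.2 kcal/mol: twice as much or more; the 0.4 kcal/mol comes from the spread of the gaps' moves and holds nothing of the error of either level. Worked on this pair: a move of 0.4 kcal/mol, within the 0.4 kcal/mol that eight of ten keep; the pair's order holds: the 3-fluorophenyl member has the lower barrier at M06-2X/def2-TZVP and at ωB97M-V/def2-TZVP.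

How often such an estimate holds was counted on some computed cases of the class; for further cases it may hold less often.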